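`C=CC[N+:7](=[CH2:3])[O-:9].Fc1ccc([C:2]#[CH:6])cc1`

Barrier notes, for later me. On the left side, N7 carries the allyl group, a double bond to the methylene carbon C3 and a single bond to O9; N7 has the formal positive charge and O9 the formal negative one. The other molecule is a terminal alkyne: C6 bears the hydrogen and C2 bears the para-fluorophenyl ring. The whole step as drawn: `C=CC[N+:7](=[CH2:3])[O-:9].Fc1ccc([C:2]#[CH:6])cc1>>C=CC[N:7]1[CH2:3][CH:6]=[C:2](c2ccc(F)cc2)[O:9]1`. The step drawn here, read from left to right, is a 1,3-dipolar cycloaddition of a nitrone to an alkyne.

Reading across the arrow, C3-C6 forms and O9-C2 forms. C3-N7 drops to a single bond. C6-C2 is drawn triple on the left and double on the right. The allyl double bond is drawn alike on both sides. In the product, N7, C3, C6, C2 and O9 make a ring of five atoms, and both formal charges are gone.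

What is open: how high is the barrier, counted from where, and how far does that number move when the level changes on the same structures? And where does the step end up?

Convention for everything below: the setting, unless another is named: electronic energy, ωB97M-V/def2-TZVP//B3LYP-D3(BJ)/def2-SVP, the gas phase, with a barrier measured from the separated molecules. The step has a 12.6 kcal/mol barrier above the separated molecules, in electronic energy at ωB97M-V/def2-TZVP//B3LYP-D3(BJ)/def2-SVP in the gas phase.

That count starts from two molecules at infinite separation. The calculation also has a complex of the two partners at the reactant end of the path, a minimum and a starting point of its own. The same saddle point, read from there, carries a 17.8 kcal/mol barrier above the complex of the two partners, in electronic energy at ωB97M-V/def2-TZVP//B3LYP-D3(BJ)/def2-SVP in the gas phase. How far apart do the two zeros lie at the level of the geometries? Counted from the complex of the two partners the barrier in electronic energy at B3LYP-D3(BJ)/def2-SVP in the gas phase is 7.5 kcal/mol higher than counted from the separated molecules. Keep basis-set superposition in mind: with a double-zeta basis, partners that sit close use each other's basis functions, so the complex and the saddle point both come out a few kcal/mol too low relative to the separated molecules.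

Now keep the structures fixed and change only the level, back on the separated molecules as zero. One set of structures, the saddle point and the minima on both sides as optimised at B3LYP-D3(BJ)/def2-SVP, gives a barrier in electronic energy above the separated molecules in the gas phase of 7.1 kcal/mol at B3LYP-D3(BJ)/def2-SVP, 15.0 kcal/mol at B3LYP/6-31G(d), 6.4 kcal/mol at B3LYP-D3(BJ)/6-31G(d), 5.9 kcal/mol at PBE0-D3(BJ)/def2-SVP and 12.6 kcal/mol at ωB97M-V/def2-TZVP. Next, each one against the level of the geometry. Going from B3LYP-D3(BJ)/def2-SVP to B3LYP/6-31G(d)//B3LYP-D3(BJ)/def2-SVP, in electronic energy in the gas phase, raises the barrier, counted from the separated molecules, by 7.9 kcal/mol. The second comparison: going from B3LYP-D3(BJ)/def2-SVP to B3LYP-D3(BJ)/6-31G(d)//B3LYP-D3(BJ)/def2-SVP, in electronic energy in the gas phase, moves the barrier, counted from the separated molecules, by 0.7 kcal/mol: the two values count as about the same. And the third: going from B3LYP-D3(BJ)/def2-SVP to PBE0-D3(BJ)/def2-SVP//B3LYP-D3(BJ)/def2-SVP, in electronic energy in the gas phase, lowers the barrier, counted from the separated molecules, by 1.2 kcal/mol.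

Where does the step lead? The path ends with a reaction energy of -46.9 kcal/mol between the minima at the two ends of the path, in electronic energy at ωB97M-V/def2-TZVP//B3LYP-D3(BJ)/def2-SVP in the gas phase. The geometry's own level gives a reaction energy of -44.5 kcal/mol between the minima at the two ends of the path, in electronic energy at B3LYP-D3(BJ)/def2-SVP in the gas phase.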